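A: Start from `C[CH2:9][C:5]1(O)[O:3][C:4]1(C)[N:7]=[CH2:6]`. C4, C5 and O3 make a three-membered ring. C5 carries a hydroxyl group and the ethyl group, whose methylene carbon is C9. C4 carries a methyl group and the nitrogen N7, which is doubly bonded to the terminal methylene C6.

B: And the product?

A: `C[CH2:9][CH2:6]/[N:7]=[C:4](/C)[C:5](O)=[O:3]`. C9 has left C5 and now sits on C6, which gives a propyl chain on N7. In bond terms, C6-C9 forms, C9-C5 breaks and C4-O3 breaks.

B: What happens to the multiple bonds?

A: C5-O3 rises to a double bond, and with the hydroxyl group still on C5 that carbon becomes a carboxylic acid carbon. C4-N7 rises to a double bond, while C6-N7 drops to a single bond.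

B: Trace the atoms for me.

A: C9, C5, O3, C4, N7, C6 and back to C9. At the saddle point the reacting atoms form a ring of six atoms.

B: Two bonds break and an alkyl group migrates. How high is the barrier, and how does the number depend on the level chosen? State your conventions before any energy.

A: Here they are: unless something else is named, an energy here is an electronic energy at B3LYP-D3(BJ)/def2-SVP in the gas phase, and a barrier is counted from the minimum at the reactant end of the path. The saddle point and the minima on both sides were optimised at B3LYP-D3(BJ)/def2-SVP, and every other level is a single point on those structures.

B: Then the barrier at each level, please.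

A: For this migration, the barrier in electronic energy above the minimum at the reactant end of the path in the gas phase, always with the saddle point and the minima on both sides as optimised at B3LYP-D3(BJ)/def2-SVP, comes to 52.1 kcal/mol at B3LYP-D3(BJ)/def2-SVP, 53.8 kcal/mol at B3LYP/def2-SVP and 60.9 kcal/mol at M06-2X/def2-TZVP.

B: What is the shift when only the dispersion correction is left off?

A: There, in electronic energy in the gas phase, the change from B3LYP-D3(BJ)/def2-SVP to B3LYP/def2-SVP//B3LYP-D3(BJ)/def2-SVP raises the barrier, counted from the minimum at the reactant end of the path, by 1.7 kcal/mol.

B: And for the remaining level?

A: For that one, in electronic energy in the gas phase, the change from B3LYP-D3(BJ)/def2-SVP to M06-2X/def2-TZVP//B3LYP-D3(BJ)/def2-SVP raises the barrier, counted from the minimum at the reactant end of the path, by 8.8 kcal/mol.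

B: Where does the product end of the path lie?

A: At the geometry's own level the calculation finds a -33.6 kcal/mol reaction energy in electronic energy between the minima at the two ends of the path at B3LYP-D3(BJ)/def2-SVP in the gas phase.

B: And in the two single-point sets?

A: One has a -34.6 kcal/mol reaction energy in electronic energy between the minima at the two ends of the path at B3LYP/def2-SVP//B3LYP-D3(BJ)/def2-SVP in the gas phase.

B: The other?

A: It comes out with a -27.7 kcal/mol reaction energy in electronic energy between the minima at the two ends of the path at M06-2X/def2-TZVP//B3LYP-D3(BJ)/def2-SVP in the gas phase.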